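Student: Which bonds change when this azimine meets this alkyne, and what margin do I keep on a step of its kind?

Tutor: Start with the groups at the reacting atoms, and read them from the step as drawn: `COC(=O)[N-:8]/[N+:2](C)=[N:4]/C.C[C:3]#[C:1]C>>COC(=O)[N:8]1[N:2](C)[N:4](C)[C:3](C)=[C:1]1C`. As drawn, from left to right, this step is a 1,3-dipolar cycloaddition of an azimine to an alkyne. The azimine is an open chain of three nitrogens, N8, N2 and N4. N8, at one end, bears the formal negative charge and carries a methoxycarbonyl group. N2, in the middle, bears the formal positive charge and carries a methyl group. N4, at the other end, is joined to N2 by a double bond and carries a methyl group as well. The alkyne is a symmetric molecule: C3 and C1 share a triple bond, and each of them carries one methyl group. The product is a neutral ring of five atoms, three nitrogens in a row and two carbons. Two bonds form: N4-C3 and N8-C1. No bond is gone on the product side. N2-N4 drops to a single bond, and C3-C1, triple in the alkyne, is a double bond in the ring.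

Reaction energies are differences between the separate, relaxed molecules of the two sides; only the level of the energy changes: the geometries are those of B3LYP-D3(BJ)/def2-SVP; all energies are electronic energies in the gas phase. At B3LYP-D3(BJ)/def2-SVP this step's reaction energy is -63.9 kcal/mol; at B3LYP-D3(BJ)/def2-TZVP it is -54.1 kcal/mol, a shift of +9.8 kcal/mol. Within the class, over 413 counted steps, the shift has a median of +9.5 kcal/mol, eight of ten from +7.8 kcal/mol to +11.4 kcal/mol; this step is among those counted and lies inside that span. For a further step in this class, the reaction energy at B3LYP-D3(BJ)/def2-TZVP is estimated as the one at B3LYP-D3(BJ)/def2-SVP plus 9.5 kcal/mol; the margin is 1.9 kcal/mol, as far as that span reaches from the median; it is the shift's spread that the margin measures: how near either level comes to the true value is another matter. This step by the rule: -63.9 kcal/mol plus 9.5 kcal/mol comes to -54.4 kcal/mol; at B3LYP-D3(BJ)/def2-TZVP the calculation gives -54.1 kcal/mol, a gap of 0.3 kcal/mol, inside the margin.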